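The forecaster's first thought on seeing the structures was a question: what would have to move, and how far? The structures are these: `CO[B:1](OC)[CH2:3][C:9](C1OCCO1)=[O:6]>>CO[B:1](OC)[O:6][C:9](C1OCCO1)=[CH2:3]`. As drawn, from left to right, this step is a 1,3-shift of boron from carbon to oxygen in an alpha-boryl ketone. What can be read from the drawing alone? On the left, B1 carries two methoxy groups and is bonded to C3, and C9 bears the carbonyl oxygen O6 and a dioxolane ring. On the right, B1 sits on O6. So B1-O6 forms and B1-C3 breaks, while C3-C9 rises to a double bond and C9-O6 drops to a single bond.

The forecaster pictured the carbonyl oxygen acting as a Lewis base toward the empty orbital on boron while the carbon-boron bond stretched. It reasoned that the two methoxy groups would donate into that orbital and make boron less Lewis acidic, which should raise the barrier. The forecaster argued that the strength of a boron-oxygen bond over a boron-carbon bond would supply a strong driving force. It assumed that the oxygen would already lie close to boron in the reactant. The forecaster concluded that the transition state should resemble the reactant, with the old bond only moderately stretched and the new one still long. The barrier was expected to reflect a balance between the deactivating methoxy groups on one side and the driving force and preorganisation on the other. The forecaster guessed a figure for the barrier, a distance for each of the two bonds at boron, and an early position.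

What must be known before any of that can be tested? The starting geometry comes first, since a stretch means nothing without a resting length. The calculation begins from a B1-C3 distance of 1.59 Å at the reactant end of the path. Against that stands a B1-C3 distance of 1.88 Å at the transition state. The forecast of 1.95 Å for B1-C3 is 0.07 Å longer than the calculated value and counts as a hit.

The bond that comes in needs the same treatment, and its end point is the reference. The product has a B1-O6 distance of 1.39 Å at the product end of the path. How does the saddle point compare? The optimised structure has a B1-O6 distance of 1.62 Å at the transition state. The forecast of 1.75 Å for B1-O6 is 0.13 Å longer than the calculated value and counts as a hit.

Distances say nothing about cost, so energies are needed next. Barriers are counted from the minimum at the reactant end of the path; unless something else is named they are given in electronic energy, in the gas phase, at ωB97M-V/def2-TZVP//B3LYP-D3(BJ)/def2-SVP. What separates the two ends of the path? The calculation reports a reaction energy of -8.8 kcal/mol in electronic energy between the minima at the two ends of the path at ωB97M-V/def2-TZVP//B3LYP-D3(BJ)/def2-SVP in the gas phase. And what has to be crossed to get from one end to the other? The computed answer is a barrier in electronic energy above the minimum at the reactant end of the path at ωB97M-V/def2-TZVP//B3LYP-D3(BJ)/def2-SVP in the gas phase that comes to 27.8 kcal/mol. The blind forecast of 18.0 kcal/mol for the barrier in electronic energy above the minimum at the reactant end of the path at ωB97M-V/def2-TZVP//B3LYP-D3(BJ)/def2-SVP in the gas phase lies 9.8 kcal/mol under the calculated value.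

Is there anything to stop at along the way? The path runs in one stage.

That leaves the position of the saddle point, and distances alone cannot settle it, because the two bonds have different end points. A common measure is needed. By bond order is meant the Wiberg bond order in the IAO basis, by charge the IAO charge, at B3LYP-D3(BJ)/def2-SVP. Has charge shifted at boron on the way up? The calculation places 0.50 e on B1 at the reactant end of the path and 0.56 e on B1 at the transition state. At the oxygen stand -0.39 e on O6 at the reactant end of the path and -0.37 e on O6 at the transition state. What of the bonds themselves? Around boron the saddle point has a B1-O6 bond order of 0.60 and a B1-C3 bond order of 0.52. Along the carbon chain and out to oxygen it has a C3-C9 bond order of 1.31 and a C9-O6 bond order of 1.39. How far is that from each bond's start and finish? B1-O6 has covered 59% of the way to its product bond order, and B1-C3 has covered 45% of the way to its product bond order. The two forming and breaking bonds have made 52% of their change in bond order on average, and the calculation adds a synchronicity of 0.86 at the transition state. The blind forecast that the transition state would be early does not hold: the saddle point is central.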